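We begin at the board with the drawing, `CO[C:4](=[CH2:3])/[CH:7]=[CH:8]/COC/[CH:2]=[CH:5]/F>>CO[C:4]1=[CH:7][C@H:8]2COC[C@@H:2]2[C@@H:5](F)[CH2:3]1`, and ask what sits on the reacting carbons. C4 carries a methoxy group and is double-bonded to a methylene end, C3. C5 carries a fluorine. C7 and C8 each carry one hydrogen, and C8 is tied to C2 by a chain of three atoms: carbon, oxygen, carbon. The step drawn here, read from left to right, is an intramolecular Diels-Alder reaction. C3-C5 and C8-C2 are the new bonds. C4-C7 rises to a double bond, while C3-C4, C7-C8 and C5-C2 each drop to a single bond. The drawn product has a six-membered carbocycle fused to a five-membered ring that holds the oxygen.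

What should the climb cost? The forecaster reasoned that the methoxy group would make the diene electron-rich. The forecaster reasoned that the fluorine would leave the alkene unactivated, and that the electronic match would be mediocre. The forecaster judged that the trans saddle point would be hard to reach on so short a tether. The forecaster concluded that the barrier should stand above that of an untethered pair. For the overall energy, trading two pi bonds for two sigma bonds should be strongly exothermic. The forecaster thought that the fused rings should give a little of that back.

Now we turn to the calculation: what follows is electronic energy at ωB97M-V/def2-TZVP on geometries from B3LYP-D3(BJ)/def2-SVP in the gas phase, with each barrier counted from the reactant at its lowest located minimum, wherever nothing else is named. How high is the saddle point? We start with electronic energy, and the calculation arrives at a barrier that comes to 32.4 kcal/mol above the reactant at its lowest located minimum, in electronic energy at ωB97M-V/def2-TZVP//B3LYP-D3(BJ)/def2-SVP in the gas phase. On this climb, the blind forecast of 29.0 kcal/mol for the barrier in electronic energy above the reactant at its lowest located minimum at ωB97M-V/def2-TZVP//B3LYP-D3(BJ)/def2-SVP in the gas phase turned out 3.4 kcal/mol too low.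

Next we go through the kinds of energy one at a time. With zero-point energy we have a barrier that comes to 32.8 kcal/mol above the reactant at its lowest located minimum, in electronic energy with zero-point energy at ωB97M-V/def2-TZVP//B3LYP-D3(BJ)/def2-SVP in the gas phase. Enthalpy gives a barrier that comes to 31.6 kcal/mol above the reactant at its lowest located minimum, in enthalpy at ωB97M-V/def2-TZVP//B3LYP-D3(BJ)/def2-SVP in the gas phase.

The free energy of activation is the enthalpy of activation minus temperature times the entropy of activation. The harmonic treatment yields a barrier that comes to 35.8 kcal/mol above the reactant at its lowest located minimum, in free energy (harmonic, 1 atm) at ωB97M-V/def2-TZVP//B3LYP-D3(BJ)/def2-SVP in the gas phase. Treating the low modes after Grimme brings a barrier that comes to 34.8 kcal/mol above the reactant at its lowest located minimum, in free energy (low modes after Grimme, 1 atm) at ωB97M-V/def2-TZVP//B3LYP-D3(BJ)/def2-SVP in the gas phase. On the standard state, the harmonic route gives a barrier that comes to 35.8 kcal/mol above the reactant at its lowest located minimum, in free energy (harmonic, 1 M) at ωB97M-V/def2-TZVP//B3LYP-D3(BJ)/def2-SVP in the gas phase. The route after Grimme gives a barrier that comes to 34.8 kcal/mol above the reactant at its lowest located minimum, in free energy (low modes after Grimme, 1 M) at ωB97M-V/def2-TZVP//B3LYP-D3(BJ)/def2-SVP in the gas phase.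

Now we look at where the step leads. The path ends in a reaction energy that comes to -33.9 kcal/mol between the minima at the two ends of the path, in electronic energy at B3LYP-D3(BJ)/def2-SVP in the gas phase. We also write down a reaction energy that comes to -37.0 kcal/mol between the minima at the two ends of the path, in electronic energy at ωB97M-V/def2-TZVP//B3LYP-D3(BJ)/def2-SVP in the gas phase. Beside these stands a reaction energy that comes to -39.6 kcal/mol between the reactant and the product, each at its lowest located minimum, in electronic energy at ωB97M-V/def2-TZVP//B3LYP-D3(BJ)/def2-SVP in the gas phase. The blind forecast of -37.0 kcal/mol for the reaction energy in electronic energy between the reactant and the product, each at its lowest located minimum at ωB97M-V/def2-TZVP//B3LYP-D3(BJ)/def2-SVP in the gas phase turned out 2.6 kcal/mol too high.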